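What the forecaster had: the structures, the bonds that change, the level, the medium and the question asked. What it lacked: every number of the calculation, so no energy, no length, no orbital level and no charge. So start where it started, with the drawing: `c1ccc([N-:5][N+:3]#[CH:9])cc1.COC(=O)[CH:4]=[CH2:1]>>COC(=O)[C@H:4]1[CH:9]=[N:3][N:5](c2ccccc2)[CH2:1]1`. The step drawn here, read from left to right, is a 1,3-dipolar cycloaddition of a nitrile imine to an alkene. Partner A is `[CH:9]#[N+:3][N-:5]c1ccccc1`, which bears N3, N5 and C9, and partner B is `[CH2:1]=[CH:4]C(=O)OC`, which bears C1 and C4.

Reading the labels first. C9 is the terminal carbon of partner A and is bonded to N3, while N5 carries the phenyl group and the formal negative charge. C9 and N5 are the two ends of the three-atom chain. On partner B, C4 carries the ester group and C1 is the methylene end, and these two are the ends of the double bond. In the product C9-C4 and N5-C1 are new bonds, and a five-membered ring closes through C9, N3, N5, C1 and C4. C9-N3 drops to a double bond and C4-C1 drops to a single bond.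

Now the forecaster's line of thought, still with no number in sight. The forecaster reasoned that the largest orbital lobes would favour joining C9 to C1. The forecaster judged the path drawn here, with C9 going to C4, to be the electronically mismatched one. The ester group on C4 should also get in the way of the approaching C9, and that too should raise the barrier. It expected both effects to bring the two forming bonds closer to equal in length. The forecaster reasoned that the phenyl group on N5 would spread the negative charge and temper that nitrogen, so N5-C1 should stay a little longer than C9-C4. The forecaster thought that a strongly exergonic step and a highly reactive dipole should make the transition state early, with both forming bonds still long. The free-energy barrier should then hold the entropic cost of uniting two molecules on top of an electronic part.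

Now the calculation. For the energies, the level is ωB97M-V/def2-TZVP//B3LYP-D3(BJ)/def2-SVP in the gas phase, the energies are given in free energy (low modes after Grimme, 1 atm) and a barrier is counted from the separated molecules, unless something else is named. How high is the step? The calculation gives a barrier of 17.7 kcal/mol at ωB97M-V/def2-TZVP//B3LYP-D3(BJ)/def2-SVP in the gas phase, in free energy (low modes after Grimme, 1 atm), above the separated molecules, and the blind forecast of 22.0 kcal/mol for the barrier in free energy (low modes after Grimme, 1 atm) above the separated molecules at ωB97M-V/def2-TZVP//B3LYP-D3(BJ)/def2-SVP in the gas phase lies 4.3 kcal/mol over the calculated value.

The path has a single stage. Its saddle point carries a single imaginary frequency of 333i cm-1. C9-C4 makes up 70% of the stretching of the two forming bonds in the imaginary mode, and N5-C1 makes up 30% of the stretching of the two forming bonds in the imaginary mode.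

Take the carbon-carbon contact: the optimised structure has C9-C4 measuring 2.35 Å at the transition state, and the forecast of 2.28 Å for C9-C4 is 0.07 Å shorter than the calculated value and counts as a hit. For the contact to nitrogen, the same geometry shows N5-C1 measuring 2.33 Å; the forecast of 2.42 Å for N5-C1 is 0.09 Å longer than the calculated value and counts as a hit. For scale, the finished ring has C9-C4 measuring 1.52 Å at the product end of the path and N5-C1 measuring 1.47 Å.

Back to the separate partners and their frontier orbitals: the gap from the HOMO of partner A to the LUMO of partner B at B3LYP-D3(BJ)/def2-SVP, 4.5 eV, is smaller than the gap from the HOMO of partner B to the LUMO of partner A at B3LYP-D3(BJ)/def2-SVP, 6.1 eV. The two levels in the first of those gaps are the HOMO of partner A at -5.9 eV at B3LYP-D3(BJ)/def2-SVP and the LUMO of partner B at -1.4 eV at B3LYP-D3(BJ)/def2-SVP. Getting into shape has its price: the electronic distortion energy of partner B at B3LYP-D3(BJ)/def2-SVP in the gas phase, 2.5 kcal/mol, is smaller than that of partner A, 10.4 kcal/mol. Set against that cost stands an electronic interaction energy of -12.8 kcal/mol between the two distorted partners at the transition state at B3LYP-D3(BJ)/def2-SVP in the gas phase.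

Bond orders are Wiberg bond orders in the IAO basis and charges are IAO charges, at B3LYP-D3(BJ)/def2-SVP. Between the partners, partner A has given up 0.07 e of charge at the transition state and partner B has taken up 0.07 e of charge at the transition state. The two old multiple bonds in the ring-closing set show a bond order of 2.14 for C9-N3 at the transition state and a bond order of 1.64 for C4-C1.

Last question, how far the new bonds have come: the bond order of C9-C4 at the transition state, 0.23, and that of N5-C1, 0.24, are about the same. C9-C4 has covered 23% of the way to its product bond order at the transition state, and N5-C1 has covered 24% of the way to its product bond order. N5-C1 and C9-C4 are about equally far along at the transition state. On average the two forming bonds stand at 23% of their change in bond order at the transition state, and the blind forecast that the transition state would be early holds: this is an early transition state.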